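A: The forecaster's first thought on seeing `N[O:7][C:6](=O)[CH:5](N)[CH:4]=O` was that the reacting atoms would close up into a small ring. To the forecaster this was a four-center fragmentation. It reasoned that such a ring should give poor orbital overlap, and that the new bond to oxygen would have to be made while two strong single bonds stretch. From that the forecaster expected a large barrier.

B: What comes out of the step as drawn?

A: Two fragments, `N[CH:5]=[C:6]=O` and `N[O:7][CH:4]=O`. C4-O7 forms, C5-C4 breaks and C6-O7 breaks. The formyl carbon C4 moves from C5 to O7, the oxygen that carries the amino group.

B: Did the forecaster see anything that would ease the climb?

A: Somewhat. The forecaster thought that the amino group on C5 would feed electron density into the growing fragment and, mistakenly, that this donor would steady negative charge gathering on C5; lone-pair donation in fact destabilises such a charge. It reasoned that C4 should be electrophilic, and that O7 should leave the ester carbon readily. In the forecaster's view these effects would trim the barrier but would leave it large.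

B: And where on the path would the saddle point lie?

A: The forecaster judged that the products should have no strong driving force. It concluded that the transition state would sit roughly midway.

B: The two breaking bonds?

A: The forecaster assumed that the carbon-carbon bond would be the stronger (mistakenly, as it is the weaker) and less polar of the two, and it expected that bond to be the more stretched. The ester carbon-oxygen bond was expected to be somewhat shorter, though clearly beyond its normal length.

B: Then let us go to the optimised saddle point. What ring does it have?

A: The reacting atoms O7, C6, C5 and C4 form a ring of four atoms. The stationary point carries a single imaginary frequency of 431i cm-1, and the path has a single stage.

B: Start with the carbon-carbon bond.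

A: The starting minimum has a C5-C4 distance of 1.54 Å at the reactant end of the path. In the saddle point geometry one finds a C5-C4 distance of 2.12 Å at the transition state. The forecast of 2.05 Å for C5-C4 came out 0.07 Å too short, which counts as a hit.

B: Now the ester bond to O7.

A: It begins with a C6-O7 distance of 1.34 Å at the reactant end of the path, and the calculation finds a C6-O7 distance of 1.81 Å at the transition state. For this length, the forecast of 1.88 Å for C6-O7 came out 0.07 Å too long, which counts as a hit.

B: And the bond that is being made?

A: The ring closes with a C4-O7 distance of 1.61 Å, to be set beside a C4-O7 distance of 1.33 Å at the product end of the path.

B: Lengths are one gauge. What do the bond orders tell?

A: A convention before them: bond orders are Wiberg bond orders in the IAO basis and charges are IAO charges, at B3LYP-D3(BJ)/def2-SVP. With that, C4-O7 has made 54% of its change in bond order at the transition state. Next, C5-C4 has made 64% of its change in bond order, and C6-O7 has made 62% of its change in bond order.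

B: Is there a direct comparison of the two breaking bonds?

A: Yes: the bond order of C6-O7 at the transition state, 0.43, is larger than that of C5-C4, 0.34. The bond between the two carbons that stay joined appears as C5-C6 with a bond order of 1.27 at the transition state.

B: How far along is the whole set?

A: On average the three forming and breaking bonds stand at 60% of their change in bond order. On the position of the saddle point, the blind forecast that the transition state would be central holds: the saddle point is central.

B: Which stretch carries the imaginary mode?

A: Of the stretching of the three forming and breaking bonds in the imaginary mode, C6-O7 makes up 40%. For the other two, of the stretching of the three forming and breaking bonds in the imaginary mode, C4-O7 makes up 32%, and of the stretching of the three forming and breaking bonds in the imaginary mode, C5-C4 makes up 28%.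

B: That leaves the energies. How are they counted?

A: Unless something else is named, an energy here is an electronic energy at M06-2X/def2-TZVP on geometries from B3LYP-D3(BJ)/def2-SVP in the gas phase, and a barrier is counted from the minimum at the reactant end of the path.

B: What separates the two ends of the path?

A: The products lie at a reaction energy in electronic energy between the minima at the two ends of the path at M06-2X/def2-TZVP//B3LYP-D3(BJ)/def2-SVP in the gas phase that comes to 26.3 kcal/mol.

B: And how high is the climb?

A: The four-membered saddle point stands for a 63.6 kcal/mol barrier in electronic energy above the minimum at the reactant end of the path at M06-2X/def2-TZVP//B3LYP-D3(BJ)/def2-SVP in the gas phase. The blind forecast of 48.0 kcal/mol for the barrier in electronic energy above the minimum at the reactant end of the path at M06-2X/def2-TZVP//B3LYP-D3(BJ)/def2-SVP in the gas phase came out 15.6 kcal/mol too low.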